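Let us begin with what the forecaster could see: the structures, the bonds that change, the level, the medium and the question being asked. What it could not see was any number from the calculation, neither an energy nor a length nor a bond order. We put the same reaction on the board: `CO[CH:9]([OH:3])[NH:2][C:1](C)=O>>C[C:1](=O)[OH:3].[H]/[N:2]=[CH:9]\OC`.

Let us read it slowly. On the left, C9 carries a methoxy group, the hydroxyl oxygen O3 and the nitrogen N2, and N2 carries the acetyl group through its carbonyl carbon C1. On the right stand two molecules. One is the acid, with O3 now attached to C1. The other keeps the methoxy group on C9 and has a double bond between C9 and N2. So C1-O3 forms, N2-C1 breaks, C9-O3 breaks, and C9-N2 rises to a double bond.

Now the forecaster's reasoning, in brief. The forecaster pictured a cyclic transition state with O3, C9, N2 and C1 in a ring of four atoms. It reasoned that such an arrangement would be poorly set up for orbital overlap. The forecaster argued that the amide bond would have to break with no outside nucleophile and no proton relay. It expected the loss of the amide's double-bond character to add to the cost. The forecaster expected the methoxy group on C9 and the stable acid to ease that cost somewhat. It judged that a figure for the barrier could be set from this balance.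

For the geometry, the forecaster expected the three changing bonds to be about equally advanced. It pictured C1-O3 partly made and N2-C1 stretched past its amide length. The forecaster concluded that balanced making and breaking would give a central transition state.

That is all the drawing can offer, and we turn to the calculation. Heights need a convention. For everything below, barriers are counted from the minimum at the reactant end of the path; unless something else is named they are given in electronic energy, in the gas phase, at ωB97M-V/def2-TZVP//B3LYP-D3(BJ)/def2-SVP. We take the two ends of the path to begin with, and between them the calculation places an 11.3 kcal/mol reaction energy in electronic energy between the minima at the two ends of the path at ωB97M-V/def2-TZVP//B3LYP-D3(BJ)/def2-SVP in the gas phase. The saddle point between those ends carries a single imaginary frequency of 491i cm-1. How high does it stand? On the geometries optimised at B3LYP-D3(BJ)/def2-SVP, the saddle point's and those of the minima on both sides, the barrier in electronic energy above the minimum at the reactant end of the path in the gas phase comes to 61.4 kcal/mol at B3LYP-D3(BJ)/def2-SVP, 64.8 kcal/mol at M06-2X/def2-TZVP and 61.7 kcal/mol at ωB97M-V/def2-TZVP. The blind forecast of 39.0 kcal/mol for the barrier in electronic energy above the minimum at the reactant end of the path at ωB97M-V/def2-TZVP//B3LYP-D3(BJ)/def2-SVP in the gas phase came out 22.7 kcal/mol too low.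

Now we walk around the ring at the saddle point, starting with the amide bond. The optimised structures have N2-C1 measuring 1.38 Å at the reactant end of the path and N2-C1 measuring 1.68 Å at the transition state. The forecast of 1.80 Å for N2-C1 came out 0.12 Å too long, which counts as a hit. The bond being made shows C1-O3 measuring 1.82 Å and C1-O3 measuring 1.36 Å at the product end of the path. The blind forecast of 1.90 Å for C1-O3 at the transition state came out 0.08 Å too long, which counts as a hit. That leaves the bond from C9 to the hydroxyl oxygen, with C9-O3 measuring 1.39 Å at the reactant end of the path and C9-O3 measuring 2.10 Å at the transition state.

Lengths alone leave open how each bond stands electronically, so we bring in a second description. The charges are IAO charges and the bond orders are of Wiberg's kind, in the IAO basis, at B3LYP-D3(BJ)/def2-SVP. At the saddle point we read a C1-O3 bond order of 0.47 at the transition state, an N2-C1 bond order of 0.63 and a C9-O3 bond order of 0.24. The remaining bond in the ring has a C9-N2 bond order of 1.42. Turning to the atoms, O3 carries a charge of -0.53 e on O3 at the reactant end of the path and a charge of -0.68 e on O3 at the transition state. Its new partner C1 carries a charge of 0.43 e on C1 at the reactant end of the path and a charge of 0.50 e on C1 at the transition state.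

The motion across the saddle point is the next thing to look at: of the stretching of the three forming and breaking bonds in the imaginary mode, C1-O3 makes up 47%. Then we ask how far each bond has come. C1-O3 stands at 43% of its change in bond order at the transition state, and N2-C1 stands at 47% of its change in bond order. For the third bond, C9-O3 stands at 76% of its change in bond order. With C9-O3 ahead of the others, the bonds are less evenly advanced than the forecaster expected. As for the sequence, along the path C9-O3 changes before C1-O3, and along the path N2-C1 and C1-O3 change together. Along the path the bonds change in one stage. The calculation assigns a synchronicity of 0.82 at the transition state. On average the three forming and breaking bonds stand at 55% of their change in bond order at the transition state. The blind forecast that the transition state would be central holds: the transition state is central.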